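The bonds to account for in `N(c1ccccc1)C(=O)Nc1c2c(ncn1)n([C@H]1[C@@H:8]([O:1][C:2](=[O:9])C)[C@H:7](O)[C@H](O1)CNC(=O)NC)cn2>>O[C:7]1[C@H](O[C@@H](n2cnc3c2ncnc3NC(=O)Nc2ccccc2)[CH:8]=1)CNC(NC)=O.[OH:9][C:2](C)=[O:1]` are three: O9-H7 forms, while C8-O1 and C7-H7 break. As drawn, the step is a loss of acetic acid from an acetate. Three more changes can be read off the drawing: O1-C2 becomes a double bond, C2-O9 becomes a single bond, and C8-C7 turns into a double bond.

Now the groups around those atoms. The reactant holds a five-membered ring with one oxygen in it. C8 and C7 are neighbours in that ring. C8 carries the acetate through O1, and C7 carries a hydroxyl group and H7. C8 is also bonded to the ring carbon that bears the fused nitrogen heterocycle. O9 is the carbonyl oxygen of the acetate, and in the products the former H7 sits on O9 while C7 keeps its hydroxyl group.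

That leaves the questions a chemist puts to the transition state. How long are the three bonds there? Is H7 nearer to C7 or to O9? How much of the C8-O1 bond is left, and how far has C8-C7 moved toward a double bond?

In what comes next, the Wiberg bond orders stem from GFN2-xTB. The calculation gives the two bonds that break a C8-O1 distance of 1.43 Å in the path's first minimum and a C7-H7 distance of 1.09 Å at the start of the path. The saddle point shows lengths of 1.29 Å for O9-H7 and 1.94 Å for C8-O1 and 1.36 Å for C7-H7. Its three drawn bonds come out as O9-H7 with a bond order of 0.38, C8-O1 with a bond order of 0.35 and C7-H7 with a bond order of 0.42. The bonds around them appear as C2-O9 with a bond order of 1.42, O1-C2 with a bond order of 1.46 and C8-C7 with a bond order of 1.32.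

How high is this step, and where does it come out? For the energies, barriers count from the reactant-side minimum, in gas-phase electronic energy. The geometries and energies stem from OrbMol v2, a neural network potential. The potential was fitted to ωB97M-V in def2-TZVPD. Every electronic energy carries a correction from a small network taught on like steps at the potential's target DFT level. The calculation puts the step at a 51.1 kcal/mol barrier. For the overall balance between reactant and products, it has a -3.1 kcal/mol reaction energy, from the first minimum to the last, with the products together as one complex. The path started from one initial conformer. Zero-point energy is not part of the electronic energies, while a hydrogen moves in this step.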